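Notes to self. Bonds to make and break, read off the drawing: `N#Cc1cccc([C:5]#[N+:2][CH-:1][C:8](C#N)=[CH2:9])c1>>N#Cc1cccc([C:5]2=[N:2][CH:1]=[C:8](C#N)[CH2:9]2)c1`. C5-C9 is the one new bond, and it closes a ring. C8-C9 drops to a single bond and C1-C8 rises to a double bond. C5-N2 is triple on the left and double on the right. Nothing is drawn as breaking outright.

On the left the chain runs C5, N2, C1, C8, C9, with the formal plus charge on N2 and the formal minus charge on C1. The two ends of that chain are C5 and C9. On the right both formal charges are gone, and the product has a five-membered ring made of C5, N2, C1, C8 and C9. C8 carries a cyano group on both sides, and C5 carries the aryl ring with a cyano group of its own.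

The step drawn here, read from left to right, is a 1,5-electrocyclisation of a C-vinyl nitrile ylide.

The saddle point and the minima on both sides were optimised at B3LYP-D3(BJ)/def2-SVP. Every other level here is a single point on those geometries. Open questions: how high is the climb to closing C5-C9 at the geometry's own level? What does each of the other levels do to that number? And what happens to the reaction energy?

Convention for what comes next: the setting, unless another is named: electronic energy, B3LYP-D3(BJ)/def2-SVP, the gas phase, with a barrier measured from the reactant at its lowest located minimum.

Shifts go down in my notes ahead of the barriers. The next level keeps the basis set of the geometry's own level and swaps in another functional: PBE0-D3(BJ)/def2-SVP. Set against B3LYP-D3(BJ)/def2-SVP, PBE0-D3(BJ)/def2-SVP//B3LYP-D3(BJ)/def2-SVP moves the barrier, counted from the reactant at its lowest located minimum, by 0.5 kcal/mol: the two values count as about the same; both barriers are in electronic energy in the gas phase. The level after that, ωB97X-D/def2-TZVP, has another functional and another basis set. Set against B3LYP-D3(BJ)/def2-SVP, ωB97X-D/def2-TZVP//B3LYP-D3(BJ)/def2-SVP lowers the barrier, counted from the reactant at its lowest located minimum, by 1.6 kcal/mol; both barriers are in electronic energy in the gas phase.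

Now the barriers themselves, in that same order of levels. For the closing of C5-C9, the barrier in electronic energy above the reactant at its lowest located minimum in the gas phase, always with the saddle point and the minima on both sides as optimised at B3LYP-D3(BJ)/def2-SVP, comes to 12.3 kcal/mol at B3LYP-D3(BJ)/def2-SVP, 11.8 kcal/mol at PBE0-D3(BJ)/def2-SVP and 10.7 kcal/mol at ωB97X-D/def2-TZVP.

The other end of the path is the product `N#CC1=CN=C(c2cccc(C#N)c2)C1`, set against the reactant `C=C(C#N)[CH-][N+]#Cc1cccc(C#N)c1`. The neutral ring compound comes in with a -45.5 kcal/mol reaction energy between the reactant and the product, each at its lowest located minimum, in electronic energy at B3LYP-D3(BJ)/def2-SVP in the gas phase. Next in the same order of levels stands a -52.1 kcal/mol reaction energy between the reactant and the product, each at its lowest located minimum, in electronic energy at PBE0-D3(BJ)/def2-SVP//B3LYP-D3(BJ)/def2-SVP in the gas phase. The final entry for these notes is a -52.3 kcal/mol reaction energy between the reactant and the product, each at its lowest located minimum, in electronic energy at ωB97X-D/def2-TZVP//B3LYP-D3(BJ)/def2-SVP in the gas phase.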